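Look at the reactant, `C=[C:5]([C:2](C)=O)[CH:7](N)[NH2:6]`, and read off with me what sits on the reacting atoms. C5 is the substituted carbon of a terminal alkene; it carries the acetyl carbon C2 on one side and C7 on the other. C2 holds a methyl group and the carbonyl oxygen. C7 is a carbon with one hydrogen and two amino groups, and one of these two nitrogens is N6.

Now look at the products, `C=[C:5]=[CH:7]N` and `C[C:2](=O)[NH2:6]`. What has to happen to get there? N6 ends up on the carbonyl carbon, so C2-N6 forms. The acetyl group leaves the alkene carbon, so C2-C5 breaks. The amino group leaves its old carbon, so C7-N6 breaks. And C7-C5 rises to a double bond, which gives the allene that still carries the other amino group. How are the four reacting atoms arranged at the saddle point? C2, C5, C7 and N6 form a ring of four atoms there.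

The saddle point and the minima on both sides were optimised at B3LYP-D3(BJ)/def2-SVP; the other levels are single points on those geometries. That leaves you with three questions. How high is the barrier at each of the levels? What is the reaction energy at each of them? And by how much does the barrier move when you leave the level of the geometries?

A word on conventions before any number: energies are given in electronic energy at B3LYP-D3(BJ)/def2-SVP in the gas phase, unless something else is named, and a barrier is counted from the minimum at the reactant end of the path.

Take the barriers, one functional after another. For this step, with the saddle point and the minima on both sides kept as optimised at B3LYP-D3(BJ)/def2-SVP, the barrier in electronic energy above the minimum at the reactant end of the path in the gas phase comes to 51.3 kcal/mol at B3LYP/def2-SVP, 55.6 kcal/mol at M06-2X/def2-TZVP, 54.8 kcal/mol at ωB97M-V/def2-TZVP and 50.9 kcal/mol at B3LYP-D3(BJ)/def2-SVP.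

Now the reaction energies, in the same order. At the level of the geometries the calculation gives a reaction energy of 11.2 kcal/mol in electronic energy between the minima at the two ends of the path at B3LYP-D3(BJ)/def2-SVP in the gas phase. Next it gives a reaction energy of 8.9 kcal/mol in electronic energy between the minima at the two ends of the path at B3LYP/def2-SVP//B3LYP-D3(BJ)/def2-SVP in the gas phase. Then comes a reaction energy of 12.7 kcal/mol in electronic energy between the minima at the two ends of the path at M06-2X/def2-TZVP//B3LYP-D3(BJ)/def2-SVP in the gas phase. The fourth value is a reaction energy of 14.1 kcal/mol in electronic energy between the minima at the two ends of the path at ωB97M-V/def2-TZVP//B3LYP-D3(BJ)/def2-SVP in the gas phase.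

What remains? The shifts of the barrier against the level of the geometries. According to the calculation, going from B3LYP-D3(BJ)/def2-SVP to B3LYP/def2-SVP//B3LYP-D3(BJ)/def2-SVP, in electronic energy in the gas phase, moves the barrier, counted from the minimum at the reactant end of the path, by 0.4 kcal/mol, which counts as about the same. For the next functional, going from B3LYP-D3(BJ)/def2-SVP to M06-2X/def2-TZVP//B3LYP-D3(BJ)/def2-SVP, in electronic energy in the gas phase, raises the barrier, counted from the minimum at the reactant end of the path, by 4.7 kcal/mol. And for the remaining one, going from B3LYP-D3(BJ)/def2-SVP to ωB97M-V/def2-TZVP//B3LYP-D3(BJ)/def2-SVP, in electronic energy in the gas phase, raises the barrier, counted from the minimum at the reactant end of the path, by 3.9 kcal/mol.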